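Take the drawing and nothing else: `CC(C)[C@@:9]1(C)[CH:4]=[CH:6][C:8]1=O>>CC(C)/[C:9](C)=[CH:4]\[CH:6]=[C:8]=O`. On the left stands a four-membered ring. Within it, C9 carries a methyl group and an isopropyl group and has no hydrogen, C8 carries the carbonyl oxygen, and C4 and C6 carry one hydrogen each. On the right the ring is gone, C9 still bears both of its groups, and the chain ends in C8 with its oxygen.

What must change? The bond C8-C9 breaks. C4-C9 rises to a double bond, C8-C6 rises to a double bond, and C6-C4 drops to a single bond. The step drawn here, read from left to right, is an electrocyclic ring opening of a cyclobutenone to a vinylketene.

A drawing gives the two ends of a path and says nothing of the structure between them. So what has to be known? How stretched is the breaking bond at the top of the path, how far has the bonding changed there, and what does the climb cost?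

Is there a true saddle point to ask about? The optimised structure has a single imaginary frequency of 587i cm-1. How stretched is the ring bond? The reactant has C8-C9 at 1.58 Å at the reactant end of the path, and the saddle point has C8-C9 at 2.12 Å at the transition state.

A distance is one measure of a bond and its order is another; the charges are IAO charges and the bond orders are of Wiberg's kind, in the IAO basis, at B3LYP-D3(BJ)/def2-SVP. What is left of the breaking bond? The calculation has C8-C9 with a bond order of 0.41 at the transition state, and C8-C9 stands at 59% of its change in bond order. And the bonds that the drawing shows passing between single and double? The same structure has C8-C6 with a bond order of 1.35, C4-C9 with a bond order of 1.32 and C6-C4 with a bond order of 1.42.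

Does charge shift between the two atoms of the breaking bond? The carbonyl end has a charge of 0.37 e on C8 at the reactant end of the path and a charge of 0.37 e on C8 at the transition state. The other end has a charge of -0.01 e on C9 at the reactant end of the path and a charge of -0.04 e on C9 at the transition state.

Where between the two ends does this structure stand, and does the path divide into parts? The transition state is central, and the path runs in one stage.

Only now comes the question of cost. Energies are given in electronic energy at ωB97M-V/def2-TZVP//B3LYP-D3(BJ)/def2-SVP in the gas phase, unless something else is named, and a barrier is counted from the minimum at the reactant end of the path. How high is the climb? The calculation puts it at a 31.4 kcal/mol barrier above the minimum at the reactant end of the path, in electronic energy at ωB97M-V/def2-TZVP//B3LYP-D3(BJ)/def2-SVP in the gas phase. And where does the step end? The open chain lies at a -1.8 kcal/mol reaction energy between the minima at the two ends of the path, in electronic energy at ωB97M-V/def2-TZVP//B3LYP-D3(BJ)/def2-SVP in the gas phase.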